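On seeing `Clc1ccn[c:7](c1C(N[C@H](c1ccccc1)[C@]12CC[C@@H](CC2)CN1C)=O)[Cl:4].[n-:9]1cccc1>>C1[C@]2(CC[C@@H](C1)CN2C)[C@@H](c1ccccc1)NC(c1c(ccn[c:7]1-[n:9]1cccc1)Cl)=O.[Cl-:4]`, the forecaster thought that C7 should be well activated. The change drawn is an attack by an anionic nucleophile on a halogen-bearing aromatic carbon. In the drawn structures C7-N9 forms and C7-Cl4 breaks, while the other ring chlorine stays in place.

The forecaster reasoned that the adjacent ring nitrogen could take up negative charge. It argued that the neighbouring amide carbonyl should add further withdrawal, and that the second ring chlorine should add a little too. Chloride should be a good leaving group. The pyrrolide should be only a moderate nucleophile because attack should cost it some of its charge delocalisation. The forecaster also pictured the anion tied to the amide nitrogen-hydrogen group next to C7, so the associated partners should be well stabilised. It reasoned that part of this attraction would have to be given up as the anion moves onto C7. The forecaster thought that the same amide hydrogen could go on helping by holding the nucleophile close. It judged that the barrier would be higher than for a bare anion attack.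

The forecaster expected the step to release energy because chloride should be much more stable than the pyrrolide. It reasoned that this would favour a somewhat early to central transition state. The new C7-N9 bond should be well formed there, and C7-Cl4 should be stretched moderately.

Now the calculation. The source of structures and energies is OrbMol v2 (a neural network potential). Numbers mean gas-phase free energy (Grimme's treatment of low modes, 298 K, 1 atm), counted from the partners' complex.

The step faces a 20.4 kcal/mol barrier. The blind forecast of 17.0 kcal/mol for the barrier proved 3.4 kcal/mol too low. The step as a whole comes with a reaction energy of -33.9 kcal/mol, from start to end of the path, with the products still together as one complex. A single conformer and arrangement of the partners was followed, and a lower one may exist.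

Next come the two changing bonds. Charges and Wiberg bond orders were computed with GFN2-xTB. The computed saddle point shows C7-N9 measuring 1.95 Å in the transition structure. The forecast of 1.85 Å for C7-N9 was 0.10 Å too short. The product has C7-N9 at 1.41 Å at the end of the path. The transition state carries C7-N9 with a bond order of 0.43 at the transition state.

Turning to the chlorine, the reactant has C7-Cl4 at 1.75 Å at the start of the path. The saddle point shows C7-Cl4 with a bond order of 0.89 in the transition structure. The same structure has a C7-Cl4 distance of 1.81 Å in the transition structure. The guess of 2.08 Å for C7-Cl4 was 0.27 Å too long. The potential mimics ωB97M-V in def2-TZVPD. To agree with DFT on steps of this kind, the energy of the saddle point was lowered by three tenths of a kcal/mol. A hydrogen bond that is not drawn joins a hydrogen on nitrogen of the substrate to N9 at the start and at the transition state.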